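In `[CH2:4]=[CH2:1].Fc1c(F)c(F)c([C:10](=[O:7])[O:3][OH:2])c(F)c1F>>[CH2:4]1[CH2:1][O:2]1.Fc1c(F)c(F)c([C:10]([OH:7])=[O:3])c(F)c1F`, the reacting carbons C1 and C4 are the two methylene ends of `[CH2:4]=[CH2:1]`, and each carries hydrogen alone besides its partner. O2 is the outer oxygen of the peroxy group of `[O:7]=[C:10]([O:3][OH:2])c1c(F)c(F)c(F)c(F)c1F`: it bears H2 and is bonded to O3. O3 sits on C10, which also bears the carbonyl oxygen O7 and a benzene ring with five fluorine atoms. The step drawn here, read from left to right, is an epoxidation of an alkene by a peracid (the Prilezhaev reaction). On the product side, `[CH2:4]1[CH2:1][O:2]1` is a three-membered ring of two carbons and one oxygen, and `[O:3]=[C:10]([OH:7])c1c(F)c(F)c(F)c(F)c1F` is the carboxylic acid. C4-O2 and C1-O2 form, and O2-O3 and O2-H2 break. H2-O7 forms, C10-O7 drops to a single bond, O3-C10 rises to a double bond and C4-C1 drops to a single bond.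

From these structures one would expect two influences to work against each other. The forecaster reasoned that an alkene with hydrogen alone on its carbons would push the barrier up. It reasoned that the five fluorine atoms would draw electron density from the carbonyl and the peroxide unit and would make O2 more electrophilic. The forecaster expected that effect to compensate for the poor alkene. The forecaster argued that a weak oxygen-oxygen bond and a carbon-carbon pi bond would be traded for two new carbon-oxygen bonds and a stronger carbonyl. That exchange should release energy even with a three-membered ring in the product.

The first question is how high the saddle point stands. Energies are given in electronic energy at ωB97M-V/def2-TZVP//B3LYP-D3(BJ)/def2-SVP in the gas phase and a barrier is counted from the separated molecules, unless something else is named. The calculation gives a 22.5 kcal/mol barrier at ωB97M-V/def2-TZVP//B3LYP-D3(BJ)/def2-SVP in the gas phase, in electronic energy, above the separated molecules. The blind forecast of 13.0 kcal/mol for the barrier in electronic energy above the separated molecules at ωB97M-V/def2-TZVP//B3LYP-D3(BJ)/def2-SVP in the gas phase was 9.5 kcal/mol too low.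

A barrier also needs a starting point. The second candidate is the complex that the two partners form. That zero yields a 26.3 kcal/mol barrier at ωB97M-V/def2-TZVP//B3LYP-D3(BJ)/def2-SVP in the gas phase, in electronic energy, above the complex of the two partners. Counted from the complex of the two partners the barrier in electronic energy at B3LYP-D3(BJ)/def2-SVP in the gas phase is 5.1 kcal/mol higher than counted from the separated molecules. One caution: in a basis of this size each partner borrows the other's basis functions once the two are close, which lowers the complex and the transition state by a few kcal/mol against the separated molecules (basis-set superposition).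

The saddle point and the minima can also stay as they are while the method of the energy changes. The barrier in electronic energy above the separated molecules in the gas phase, always with the saddle point and the minima on both sides as optimised at B3LYP-D3(BJ)/def2-SVP, comes to 12.9 kcal/mol at B3LYP-D3(BJ)/def2-SVP, 26.5 kcal/mol at M06-2X/def2-TZVP, 16.1 kcal/mol at PBE0-D3(BJ)/def2-SVP and 22.5 kcal/mol at ωB97M-V/def2-TZVP. Taken one at a time, going from B3LYP-D3(BJ)/def2-SVP to M06-2X/def2-TZVP//B3LYP-D3(BJ)/def2-SVP, in electronic energy in the gas phase, raises the barrier, counted from the separated molecules, by 13.6 kcal/mol. In the same way, going from B3LYP-D3(BJ)/def2-SVP to PBE0-D3(BJ)/def2-SVP//B3LYP-D3(BJ)/def2-SVP, in electronic energy in the gas phase, raises the barrier, counted from the separated molecules, by 3.2 kcal/mol.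

One last variation remains. Going from the gas phase to a conductor-like polarizable continuum model of toluene at B3LYP-D3(BJ)/def2-SVP, in electronic energy, lowers the barrier, counted from the separated molecules, by 1.3 kcal/mol. Going from the gas phase to the SMD (solvation model based on density) continuum model of toluene at B3LYP-D3(BJ)/def2-SVP, in electronic energy, lowers the barrier, counted from the separated molecules, by 1.4 kcal/mol. A second pair comes next. Going from the gas phase to a conductor-like polarizable continuum model of acetonitrile at B3LYP-D3(BJ)/def2-SVP, in electronic energy, lowers the barrier, counted from the separated molecules, by 2.6 kcal/mol. Going from the gas phase to the SMD (solvation model based on density) continuum model of acetonitrile at B3LYP-D3(BJ)/def2-SVP, in electronic energy, lowers the barrier, counted from the separated molecules, by 2.4 kcal/mol.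

What remains is where the step leads. The blind forecast of -46.0 kcal/mol for the reaction energy in electronic energy between the separate, relaxed molecules of the two sides at ωB97M-V/def2-TZVP//B3LYP-D3(BJ)/def2-SVP in the gas phase was 3.3 kcal/mol too high. The step has a -49.3 kcal/mol reaction energy at ωB97M-V/def2-TZVP//B3LYP-D3(BJ)/def2-SVP in the gas phase, in electronic energy, between the separate, relaxed molecules of the two sides. Its path has a -57.9 kcal/mol reaction energy at ωB97M-V/def2-TZVP//B3LYP-D3(BJ)/def2-SVP in the gas phase, in electronic energy, between the minima at the two ends of the path. The path also carries a -59.2 kcal/mol reaction energy at B3LYP-D3(BJ)/def2-SVP in the gas phase, in electronic energy, between the minima at the two ends of the path.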